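Let us put the step on the board: `O=[C:7]=[CH:5]Cl.FC(F)C[CH:6]=[O:9]>>O=[C:7]1[C@H:5](Cl)[C@H:6](CC(F)F)[O:9]1`. Two bonds have to be made, C5-C6 and C7-O9. C5-C7 drops to a single bond, and C6-O9 drops to a single bond. As drawn, from left to right, this step is a [2+2] cycloaddition of a ketene with a carbonyl compound to a beta-lactone.

Reading the left side, we have the ketene `O=[C:7]=[CH:5]Cl`, in which C7 is the central carbon, bearing the terminal oxygen, and C5 carries the chlorine. Its partner is `[O:9]=[CH:6]CC(F)F`: C6 is the carbonyl carbon, O9 is its oxygen, and the chain on C6 ends in a carbon with two fluorines. On the right side, `O=[C:7]1[O:9][C@@H:6](CC(F)F)[C@H:5]1Cl`, the atoms C5, C6, O9 and C7 stand in a four-membered ring. The chlorine stays on C5, the chain stays on C6, and C7 keeps its exocyclic oxygen.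

All of this we can read off the drawings. For an energy we need the saddle point between these two sides and the minima on either side of it. Those geometries were optimised at B3LYP-D3(BJ)/def2-SVP, and every other level we discuss today is a single point on them. So two questions go on the board. How high is the saddle point at the level of the geometries? And how far does that number differ from level to level?

Barriers are counted from the separated molecules; unless something else is named they are given in electronic energy, in the gas phase, at B3LYP-D3(BJ)/def2-SVP. For this step the calculation finds an 18.1 kcal/mol barrier in electronic energy above the separated molecules at B3LYP-D3(BJ)/def2-SVP in the gas phase. Across the whole step we then have a reaction energy in electronic energy between the separate, relaxed molecules of the two sides at B3LYP-D3(BJ)/def2-SVP in the gas phase that comes to -38.9 kcal/mol.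

Let us take the other levels one at a time, starting with the one that keeps the functional of the geometries and has another basis set. Which barrier belongs to this level, and which reaction energy? The saddle point here comes out with a 22.5 kcal/mol barrier in electronic energy above the separated molecules at B3LYP-D3(BJ)/def2-TZVP//B3LYP-D3(BJ)/def2-SVP in the gas phase. The step as a whole carries a reaction energy in electronic energy between the separate, relaxed molecules of the two sides at B3LYP-D3(BJ)/def2-TZVP//B3LYP-D3(BJ)/def2-SVP in the gas phase that comes to -32.8 kcal/mol. Going from B3LYP-D3(BJ)/def2-SVP to B3LYP-D3(BJ)/def2-TZVP//B3LYP-D3(BJ)/def2-SVP, in electronic energy in the gas phase, raises the barrier, counted from the separated molecules, by 4.4 kcal/mol.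

Now we write up a level with yet another basis set. What stands on the board for this one? The saddle point now has a 24.4 kcal/mol barrier in electronic energy above the separated molecules at B3LYP/6-31G(d)//B3LYP-D3(BJ)/def2-SVP in the gas phase. For the step from left to right we write down a reaction energy in electronic energy between the separate, relaxed molecules of the two sides at B3LYP/6-31G(d)//B3LYP-D3(BJ)/def2-SVP in the gas phase that comes to -34.9 kcal/mol. Going from B3LYP-D3(BJ)/def2-SVP to B3LYP/6-31G(d)//B3LYP-D3(BJ)/def2-SVP, in electronic energy in the gas phase, raises the barrier, counted from the separated molecules, by 6.3 kcal/mol.

The remaining level on our list has a different functional and a basis set of its own. How high is the saddle point there, and what becomes of the reaction energy? The saddle point carries a 24.6 kcal/mol barrier in electronic energy above the separated molecules at M06-2X/6-311+G(d,p)//B3LYP-D3(BJ)/def2-SVP in the gas phase. Beside it we note a reaction energy in electronic energy between the separate, relaxed molecules of the two sides at M06-2X/6-311+G(d,p)//B3LYP-D3(BJ)/def2-SVP in the gas phase that comes to -38.7 kcal/mol. Going from B3LYP-D3(BJ)/def2-SVP to M06-2X/6-311+G(d,p)//B3LYP-D3(BJ)/def2-SVP, in electronic energy in the gas phase, raises the barrier, counted from the separated molecules, by 6.5 kcal/mol.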